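`[CH2:7]=[O+:4][O-:6].Clc1cccc([CH:9]=[CH2:1])c1`

What happens to the barrier and the transition state of this cycloaddition when the group on C9 is changed from 3-chlorophenyl to tert-butyl?

The 3-chlorophenyl member is drawn as `[CH2:7]=[O+:4][O-:6].Clc1cccc([CH:9]=[CH2:1])c1>>Clc1cccc([C@H:9]2[CH2:7][O:4][O:6][CH2:1]2)c1`. The tert-butyl member takes the same `[CH2:7]=[O+:4][O-:6]` and carries the alkene `[CH2:1]=[CH:9]C(C)(C)C` in place of `[CH2:1]=[CH:9]c1cccc(Cl)c1`. In both, the varied group stands on C9, an alkene carbon that gains a bond, and C1 at the other alkene end carries only hydrogens. C7-C9 forms at the carbon end of the three-atom partner, and O6-C1 forms at its terminal oxygen. C7-O4 drops to a single bond, and C9-C1 drops to a single bond. The product is a five-membered ring with two adjacent oxygens. Both members pass through an exo transition state.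

From the structures one would expect the 3-chlorophenyl ring to extend the pi system of the alkene. The forecaster reasoned that the ring should delocalize partial charge or radical character at C9 despite the pull of the chlorine. The tert-butyl group would offer only weak donation and no pi system to share, and its methyl groups would stand in the way of C7. The forecaster expected the 3-chlorophenyl member to have the lower barrier, and it guessed a definite gap between the two.

What follows is electronic energy at ωB97M-V/def2-TZVP on geometries from B3LYP-D3(BJ)/def2-SVP in the gas phase wherever nothing else is named, with each barrier counted from the separated molecules. The blind forecast that the 3-chlorophenyl member would have the lower barrier holds: the barrier in electronic energy above the separated molecules at ωB97M-V/def2-TZVP//B3LYP-D3(BJ)/def2-SVP in the gas phase for the 3-chlorophenyl member, -3.9 kcal/mol, is lower than that for the tert-butyl member, -0.2 kcal/mol. Between the members, the barrier in electronic energy above the separated molecules at ωB97M-V/def2-TZVP//B3LYP-D3(BJ)/def2-SVP in the gas phase of the 3-chlorophenyl member lies 3.7 kcal/mol below that of the tert-butyl member. On the size of that gap, the blind forecast of 3.0 kcal/mol for the gap by which the 3-chlorophenyl member would lie below the other, both barriers taken in electronic energy above the separated molecules at ωB97M-V/def2-TZVP//B3LYP-D3(BJ)/def2-SVP in the gas phase, came out 0.7 kcal/mol too small, which counts as a hit.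

Now the two transition states. The bond orders are of Wiberg's kind, in the IAO basis, at B3LYP-D3(BJ)/def2-SVP. The varied group stands on C9. The next bond to ask about is C7-C9. C7-C9 at the transition state of the 3-chlorophenyl member, 2.51 Å, is longer than that bond at the transition state of the tert-butyl member, 2.45 Å. Then comes O6-C1, at the alkene carbon that carries no group. O6-C1 at the transition state of the tert-butyl member, 2.38 Å, is longer than that bond at the transition state of the 3-chlorophenyl member, 2.30 Å. As for progress along the path, O6-C1 and C7-C9 are about equally far along at the transition state of the 3-chlorophenyl member, and C7-C9 and O6-C1 are about equally far along at the transition state of the tert-butyl member. Across the pair, the two members are about the same in the mean share of their change in bond order that the two forming bonds have made and the synchronicity, all at the transition state. The transition state is early in both members. At the close of the step, the reaction energy in electronic energy between the separate, relaxed molecules of the two sides at ωB97M-V/def2-TZVP//B3LYP-D3(BJ)/def2-SVP in the gas phase for the tert-butyl member, -70.0 kcal/mol, and that for the 3-chlorophenyl member, -69.0 kcal/mol, are about the same.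

Does the O6-C1 distance go along with the barrier here?

In this pair the lower barrier in electronic energy above the separated molecules at ωB97M-V/def2-TZVP//B3LYP-D3(BJ)/def2-SVP in the gas phase goes with the shorter O6-C1 distance at the transition state.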